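We start with what is drawn: `C[CH:5]=[N+:7]=[N-:9].C[C:3]#[C:2]C1OCCO1>>C[C@H:5]1[N:7]=[N:9][C:2](C2OCCO2)=[C:3]1C`. The partners are `C[CH:5]=[N+:7]=[N-:9]`, with a methyl group on C5, and the alkyne `C[C:3]#[C:2]C1OCCO1`, with a methyl group on C3 and the 1,3-dioxolan-2-yl group on C2. Beside it we write the second alkyne, `C[C:3]#[C:2]C(F)F`, where the difluoromethyl group takes that place on C2. Two bonds form, C5-C3 and N9-C2, and the drawing closes to `CC1=C(C2OCCO2)N=N[C@@H]1C`, a ring of five atoms. So the group we have changed sits on an atom that takes on a new bond, and its attached carbon carries two oxygens in one member and two fluorines in the other.

The forecaster reasoned that the filled orbital of the diazo partner would feed into the empty orbital of the alkyne. It reasoned that anything pulling density out of the triple bond should lower that empty orbital and bring down the barrier. The forecaster judged the difluoromethyl group to be a strong inductive acceptor. It thought the two oxygens of the 1,3-dioxolan-2-yl group would pull much less strongly than two fluorines. The forecaster concluded that the difluoromethyl member would have the lower barrier, and it guessed a size for the gap.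

Unless something else is named, barriers are counted from the complex of the two partners and given in electronic energy, in the gas phase, at ωB97M-V/def2-TZVP//B3LYP-D3(BJ)/def2-SVP. Concerning the two barriers, the blind forecast that the difluoromethyl member would have the lower barrier holds: the barrier in electronic energy above the complex of the two partners at ωB97M-V/def2-TZVP//B3LYP-D3(BJ)/def2-SVP in the gas phase for the difluoromethyl member, 17.0 kcal/mol, is lower than that for the 1,3-dioxolan-2-yl member, 19.8 kcal/mol. The blind forecast of 2.5 kcal/mol for the gap by which the difluoromethyl member would lie below the other, both barriers taken in electronic energy above the complex of the two partners at ωB97M-V/def2-TZVP//B3LYP-D3(BJ)/def2-SVP in the gas phase, came out 0.3 kcal/mol too small, which counts as a hit. Written as one gap on the board, the barrier in electronic energy above the complex of the two partners at ωB97M-V/def2-TZVP//B3LYP-D3(BJ)/def2-SVP in the gas phase of the 1,3-dioxolan-2-yl member lies 2.8 kcal/mol above that of the difluoromethyl member.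

We now look at each member's transition state, one beside the other. By bond order is meant the Wiberg bond order in the IAO basis, by charge the IAO charge, at B3LYP-D3(BJ)/def2-SVP. The transition state is early in both members.

We take the bonds in turn. N9-C2 ends on the carbon that bears the changed group. C5-C3 ends on its neighbour across the triple bond. For each bond we ask how far it has come, and for each of C5, N9 and C2 we ask what charge it carries. The two members are about the same in the share of its change in bond order that C5-C3 has made, the share of its change in bond order that N9-C2 has made, the charge on C5, the charge on N9 and the charge on C2, all at the transition state. That leaves C3, the neighbour of C2, and there the charge on C3 at the transition state of the difluoromethyl member, -0.03 e, is more positive than that at the transition state of the 1,3-dioxolan-2-yl member, -0.06 e.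

Now we go to the end of the path, where the difluoromethyl member has the ring `CC1=C(C(F)F)N=N[C@@H]1C`. Here the reaction energy in electronic energy between the minima at the two ends of the path at ωB97M-V/def2-TZVP//B3LYP-D3(BJ)/def2-SVP in the gas phase for the 1,3-dioxolan-2-yl member, -54.8 kcal/mol, is higher than that for the difluoromethyl member, -56.8 kcal/mol.

One further pair of barriers goes on the board. The difluoromethyl member has a barrier for the difluoromethyl member of 15.5 kcal/mol in electronic energy above the complex of the two partners at B3LYP-D3(BJ)/def2-SVP in the gas phase. The 1,3-dioxolan-2-yl member has a barrier for the 1,3-dioxolan-2-yl member of 19.0 kcal/mol in electronic energy above the complex of the two partners at B3LYP-D3(BJ)/def2-SVP in the gas phase.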